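On seeing `C=CO/C(C)=N/N` and `C=CN(N)C(C)=O` side by side, the forecaster thought of a shift of the vinyl group from oxygen to nitrogen within a ring of four atoms. The drawn structures give the outline. In the reactant, written with labels as `C=[CH:6][O:5]/[C:2](C)=[N:4]/N`, the vinyl carbon C6 is bonded to O5, and C2 carries a methyl group and a double bond to N4, which bears an amino group. In the product, `C=[CH:6][N:4](N)[C:2](C)=[O:5]`, C6 is bonded to N4, and C2 has a double bond to O5. Between the two pictures C6-O5 breaks and N4-C6 forms. N4-C2 drops to a single bond, and C2-O5 rises to a double bond. The reacting atoms O5, C2, N4 and C6 make up a ring of four atoms at the transition state.

The forecaster reasoned that so small a ring would be costly to close. It reasoned that the migrating carbon would have to bind to oxygen and nitrogen at once, and it expected the barrier to be raised by that demand. Two things were expected to ease the cost. The forecaster argued that the pi system of the vinyl group could let the migrating carbon share its bonding among three centres. The forecaster judged the nitrogen to be a good nucleophile, and it thought that the amino group on it would add to that. The methyl group was thought to be a spectator. Its barrier was the value expected from weighing the small ring against these two aids.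

On the geometry, the forecaster reasoned that the product should be the more stable side, so that the transition state would not be late. It also reasoned that a shift within four centres would be tight and that both partial bonds should be developed. The forecaster concluded that the two changing distances should be close to each other in length and that the transition state should be central.

The calculated geometry comes next. The saddle point shows C6-O5 at 1.77 Å and N4-C6 at 1.89 Å at the transition state. For what follows, bond orders are Wiberg bond orders in the IAO basis and charges are IAO charges, at B3LYP-D3(BJ)/def2-SVP on the data set's geometries. The calculation gives a bond order of 0.53 for C6-O5 at the transition state and a bond order of 0.48 for N4-C6. The two bonds to C2 within the ring show a bond order of 1.53 for N4-C2 and a bond order of 1.31 for C2-O5. On the share of change in each: C6-O5 stands at 48% of its change in bond order, and N4-C6 stands at 43% of its change in bond order. In the mean, the two forming and breaking bonds have made 46% of their change in bond order on average. The charges on the three atoms of the shift are a charge of 0.07 e on C6, a charge of -0.19 e on N4 and a charge of -0.40 e on O5.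

The question of height needs a convention: unless something else is named, an energy here is an electronic energy at B3LYP-D3/TZVP in the gas phase, and a barrier is counted from the reactant as the data set optimised it on its own. The RGD1 data set reports no path followed from this saddle point at a DFT level; it assigned the saddle point to this reaction with a trained classifier; the energies, at B3LYP-D3/TZVP, are the set's own, and the bond orders and charges are ours, at B3LYP-D3(BJ)/def2-SVP on the set's geometries. The data set lists this step in the opposite direction: the side told here as the reactant is the one that it lists as the product, and the barrier told here is counted from the data set's own energies of the saddle point and of that side. The calculation gives a 42.0 kcal/mol barrier in electronic energy at B3LYP-D3/TZVP in the gas phase (above the reactant as the data set optimised it on its own). For the two sides it gives a reaction energy in electronic energy at B3LYP-D3/TZVP in the gas phase (between the molecules of the two sides, each as the data set optimised it on its own) that comes to -20.3 kcal/mol. The way back has a 62.3 kcal/mol reverse barrier in electronic energy at B3LYP-D3/TZVP in the gas phase (above the product as the data set optimised it on its own).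

The verdicts can now be set down item by item. On the barrier: the blind forecast of 37.0 kcal/mol for the barrier in electronic energy at B3LYP-D3/TZVP in the gas phase (above the reactant as the data set optimised it on its own) lies 5.0 kcal/mol under the calculated value. On the breaking bond: the blind forecast of 1.92 Å for C6-O5 at the transition state is 0.15 Å longer than the calculated value and counts as a hit. On the forming bond: the forecast of 1.98 Å for N4-C6 is 0.09 Å longer than the calculated value and counts as a hit. On the position of the saddle point: the blind forecast that the transition state would be central holds: the transition state is central.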